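Notes to self on one cycloaddition step. The forecaster saw the structures, the bonds that change, the level, the medium and the questions asked. It saw no number from the calculation: no energy, no distance, no bond order.

The step as drawn: `CCc1cccc([C:7]#[N+:8][S-:6])c1.C[CH:5]=[CH2:3]>>CCc1cccc([C:7]2=[N:8][S:6][C@H:5](C)[CH2:3]2)c1`.

As drawn, from left to right, this step is a 1,3-dipolar cycloaddition of a nitrile sulfide to an alkene.

Partner A is `CCc1cccc([C:7]#[N+:8][S-:6])c1`, which bears S6, C7 and N8, and partner B is `[CH2:3]=[CH:5]C`, which bears C3 and C5.

Reading the drawing first. Partner A has a chain of three atoms, with S6 on N8 and a triple bond between N8 and C7. The drawing puts a formal positive charge on N8 and a formal negative charge on S6. C7 also bears a benzene ring, and that ring carries an ethyl group in the meta position. Both sides of the drawing show the ring and the ethyl group alike. Partner B has a double bond between C3 and C5. C5 bears the methyl group and C3 is the methylene end. Two bonds form: C7-C3 and S6-C5. The product holds a five-membered ring. Walking round it from C7, one meets N8, S6, C5 and C3, then C7 again. The drawing of the product shows a double bond between C7 and N8 and a single bond between C3 and C5.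

The forecaster reasoned that the aryl ring on C7 should conjugate with the dipole and slightly lower its reactivity. It judged that an alkene with only an alkyl substituent would be a weakly activated partner. It argued that bringing two molecules into one ordered ring would add an entropic cost. The forecaster concluded that these points should lead to one figure for the free-energy barrier.

The forecaster pictured C7-C3 as a bond between two small atoms with good orbital overlap. The forecaster expected the sulfur-carbon bond to involve a larger atom with a longer equilibrium distance and a more diffuse orbital. The forecaster expected C7-C3 to be the shorter of the two at the transition state.

The forecaster reasoned that a strongly exergonic step should give a transition state resembling the reactants. It expected both forming bonds to stay long relative to their final lengths. The forecaster concluded that the transition state should be early.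

Now to the calculation. Along the path the bonds change in one stage.

Take the carbon-carbon contact: the optimised structure has C7-C3 at 2.25 Å at the transition state. The forecast of 2.20 Å for C7-C3 is 0.05 Å shorter than the calculated value and counts as a hit. At the other end of the path the ring has C7-C3 at 1.52 Å at the product end of the path.

On the sulfur side the structure shows S6-C5 at 2.80 Å at the transition state. The forecast of 2.55 Å for S6-C5 is 0.25 Å shorter than the calculated value. The finished ring carries S6-C5 at 1.86 Å at the product end of the path.

Charges are IAO charges and bond orders are Wiberg bond orders in the IAO basis, at B3LYP-D3(BJ)/def2-SVP.

For charge on the sulfur terminus, the calculation sets S6 with a charge of -0.11 e at the reactant end of the path beside S6 with a charge of 0.01 e at the transition state. Across the two molecules the saddle point has a net charge of -0.01 e on partner A at the transition state and a net charge of 0.01 e on partner B at the transition state.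

Then the bonds themselves. The bond order of C7-C3 at the transition state, 0.29, is larger than that of S6-C5, 0.23. The drawn multiple bonds carry a bond order of 2.12 for C7-N8 at the transition state and a bond order of 1.66 for C3-C5. C7-C3 has covered 29% of the way to its product bond order, and S6-C5 has covered 24% of the way to its product bond order. On average the two forming bonds stand at 26% of their change in bond order. On where the saddle point sits along the path, the blind forecast that the transition state would be early holds: this is an early transition state.

The frontier orbitals of the separate molecules are worth noting down too. Partner B has the HOMO of partner B at -7.0 eV at B3LYP-D3(BJ)/def2-SVP, and partner A has the LUMO of partner A at -1.9 eV at B3LYP-D3(BJ)/def2-SVP. The HOMO of partner A at -5.7 eV at B3LYP-D3(BJ)/def2-SVP and the LUMO of partner B at 0.4 eV at B3LYP-D3(BJ)/def2-SVP make up the other pairing. The gap from the HOMO of partner B to the LUMO of partner A at B3LYP-D3(BJ)/def2-SVP, 5.2 eV, is smaller than the gap from the HOMO of partner A to the LUMO of partner B at B3LYP-D3(BJ)/def2-SVP, 6.1 eV.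

Energies come at the end of these notes. The level is ωB97M-V/def2-TZVP//B3LYP-D3(BJ)/def2-SVP in the gas phase and the energies are given in free energy (low modes after Grimme, 1 M), unless something else is named; a barrier is counted from the separated molecules.

Over the whole step the calculation gives a reaction energy of -36.2 kcal/mol in free energy (low modes after Grimme, 1 M) between the separate, relaxed molecules of the two sides at ωB97M-V/def2-TZVP//B3LYP-D3(BJ)/def2-SVP in the gas phase.

The climb to the transition state comes out as a 21.5 kcal/mol barrier in free energy (low modes after Grimme, 1 M) above the separated molecules at ωB97M-V/def2-TZVP//B3LYP-D3(BJ)/def2-SVP in the gas phase. The blind forecast of 22.0 kcal/mol for the barrier in free energy (low modes after Grimme, 1 M) above the separated molecules at ωB97M-V/def2-TZVP//B3LYP-D3(BJ)/def2-SVP in the gas phase lies 0.5 kcal/mol over the calculated value and counts as a hit.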